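`C[S@@:9](=[O:8])[C:1]1(c2ccc(C#N)cc2)CC[CH2:7]1`

The bonds to be made and broken are H7-O8, which forms, and H7-C7 and C1-S9, which break, in the reaction `C[S@@:9](=[O:8])[C:1]1(c2ccc(C#N)cc2)CC[CH2:7]1>>C[S:9][OH:8].N#Cc1ccc([C:1]2=[CH:7]CC2)cc1`. The step drawn here, read from left to right, is a sulfoxide syn elimination. The reactant is built on a four-membered carbocycle in which C1 and C7 are neighbours, and two further methylene carbons complete the ring. C1 holds no hydrogen: outside the ring it carries the sulfinyl sulfur S9 and a phenyl ring whose para position bears a cyano group. C7 is a methylene carbon, and H7 is one of its two hydrogens. S9 is a stereocentre as drawn, with three substituents: a methyl group, the oxygen O8 and the ring carbon C1. O8 is terminal in the reactant, joined to sulfur by a drawn double bond and to nothing else. One reactant molecule gives two product molecules, and neither product carries a drawn stereocentre. One product is a chain of three heavy atoms: the methyl carbon, S9 and O8, with a drawn single bond between sulfur and oxygen and the former H7 now at the oxygen end. The other product is a cyclobutene. C7-C1 rises to a double bond inside its four-membered ring. In this alkene C1 carries the cyanophenyl group and C7 carries one hydrogen. No atom in the drawn structures carries a formal charge. The barriers told here are electronic energies, all at B3LYP-D3(BJ)/def2-SVP; barriers are heights above the reactant at its lowest located minimum; nothing was optimised in a solvent model: the gas-phase geometries are kept, and the energy in such a model is computed on them as they are. In the gas phase this step's barrier is 21.7 kcal/mol; in a conductor-like polarizable continuum model of toluene it is 23.0 kcal/mol; that makes a shift of +1.3 kcal/mol. Looking at all 127 counted steps of this class, this change of medium moves the barrier by +1.1 kcal/mol in the median; +0.4 kcal/mol to +1.6 kcal/mol covers eight of ten steps; this step is one of the counted; it lies within that span. Should a further step of the class come up, the barrier in the conductor-like model of toluene is estimated as the one in the gas phase plus 1.1 kcal/mol, the margin being 0.7 kcal/mol, the farthest that the span runs from its median; the margin speaks of the shift alone and leaves open whether the continuum model is right; more than half of the median shift is margin here (0.7 kcal/mol of 1.1 kcal/mol): the direction carries to a further step, the size much less so. This step's barrier by the rule is 21.7 kcal/mol plus 1.1 kcal/mol, which is 22.8 kcal/mol, beside 23.0 kcal/mol computed in the conductor-like model of toluene; the gap, 0.2 kcal/mol, lies inside the margin; the barrier in the gas phase, left as it is, lies 1.3 kcal/mol from the value computed in the conductor-like model of toluene. With the geometries unchanged, a better level, ωB97M-V/def2-TZVP, gives this step a gas-phase barrier of 37.1 kcal/mol.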